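Two bonds have to be made in `N#Cc1ccc([N:6]=[N+:5]=[N-:9])cc1.C1CC1[C:8]#[CH:7]>>N#Cc1ccc(-[n:6]2[n:5][n:9][cH:7][c:8]2C2CC2)cc1`: N6-C8 and N9-C7. The drawing marks no bond as breaking outright. N6, N5 and N9 are the three nitrogens of the azide `N#Cc1ccc([N:6]=[N+:5]=[N-:9])cc1`. C8 and C7 are the two carbons of the alkyne `[CH:7]#[C:8]C1CC1`: C8 carries the cyclopropyl ring and C7 carries the terminal hydrogen. In the product, N6 is bonded to C8 and N9 to C7.

What is changed? The group on N6, and nothing else. In the second member, `[N-:9]=[N+:5]=[N:6]c1ccccc1Cl` takes the place of the first azide, with the 2-chlorophenyl group where the 4-cyanophenyl group stood, and the alkyne stays as it is. N6 is one of the atoms that gains a bond, and the aryl ring stands directly on it. The cyano group sits on the ring position opposite N6, the chlorine on the position next to the carbon that bears N6. Does this change touch the barrier? Does it touch the new bond at N6, the new bond at the other end of the azide, or both?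

How high is the barrier in each member? Here, unless something else is named, barriers are counted from the separated molecules and given in electronic energy, in the gas phase, at ωB97M-V/def2-TZVP//B3LYP-D3(BJ)/def2-SVP. In the calculation, from the 4-cyanophenyl member to the 2-chlorophenyl member the barrier in electronic energy above the separated molecules at ωB97M-V/def2-TZVP//B3LYP-D3(BJ)/def2-SVP in the gas phase goes down by 1.5 kcal/mol, from 18.8 kcal/mol to 17.3 kcal/mol.

Now the transition state of each member. For what comes next, bond orders are Wiberg bond orders in the IAO basis and charges are IAO charges, at B3LYP-D3(BJ)/def2-SVP. The bond to ask about is N6-C8, at the atom that carries the changed group. How far has it come in each member, and what charge stands on N6? And how far has N9-C7 come, at the other end of the azide, with what charges on N9, C8 and C7? The two members are about the same in the share of its change in bond order that N6-C8 has made, the share of its change in bond order that N9-C7 has made, the charge on N6, the charge on N9, the charge on C8 and the charge on C7, all at the transition state.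

Where on the path does this point lie? In the optimised structures, the transition state is early in both members.

Where does the step end? The products are `N#Cc1ccc(-n2nncc2C2CC2)cc1` and `Clc1ccccc1-n1nncc1C1CC1`, each with its new ring closed. For these two, the reaction energy in electronic energy between the separate, relaxed molecules of the two sides at ωB97M-V/def2-TZVP//B3LYP-D3(BJ)/def2-SVP in the gas phase for the 4-cyanophenyl member, -70.7 kcal/mol, is higher than that for the 2-chlorophenyl member, -73.9 kcal/mol.

One look remains, at the barriers from the level that produced the geometries: the barrier in electronic energy above the separated molecules at B3LYP-D3(BJ)/def2-SVP in the gas phase for the 4-cyanophenyl member, 12.5 kcal/mol, and that for the 2-chlorophenyl member, 12.1 kcal/mol, are about the same.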